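Reacting atoms and what sits on them, straight from the drawing: `CC(=O)[N-:6]/[N+:9](C)=[N:3]/C1CC1.[CH:5]#[CH:4]>>CC(=O)[N:6]1[N:9](C)[N:3](C2CC2)[CH:5]=[CH:4]1`. The step drawn here, read from left to right, is a 1,3-dipolar cycloaddition of an azimine to an alkyne.

The azimine is an open chain of three nitrogens, N6, N9 and N3, and each of them carries a group. N6, at one end of the chain, holds an acetyl group through its carbonyl carbon and bears the formal minus charge. N9, the middle nitrogen, holds a methyl group and bears the formal plus charge. N3, at the other end, holds a cyclopropyl group through a ring carbon. As drawn, N9 has a single bond to N6 and a double bond to N3. The alkyne is the bare two-carbon one: C5 and C4 share a triple bond and each carries one hydrogen, so the labels alone keep the two carbons apart. No bond inside the acetyl, methyl or cyclopropyl groups changes in this step, and the cyclopropyl group keeps its three-membered ring as drawn.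

Now the changes, read off the two sides. Two bonds form, N3-C5 and N6-C4, so each end of the nitrogen chain takes one alkyne carbon. N3-N9 drops to a single bond. C5-C4 drops from a triple to a double bond.

New in the product is a neutral five-membered ring of three nitrogens and two carbons, with no formal charge left on any atom. N6 now bears the acetyl group, N9 and C4; N3 bears the cyclopropyl group, N9 and C5.

On geometries from B3LYP-D3(BJ)/def2-SVP throughout: electronic energies in the gas phase, with barriers from the separated molecules. From B3LYP/def2-SVP to B3LYP-D3(BJ)/def2-SVP this step's barrier goes from 14.5 kcal/mol to 7.8 kcal/mol: by -6.7 kcal/mol. In its class, 279 steps computed alike, the same change comes to -8.8 kcal/mol in the median and to between -10.2 kcal/mol and -7.5 kcal/mol in eight of ten: this step lies over the upper end of that span. A next step of this class computed alike: its barrier at B3LYP/def2-SVP plus the class's median, give or take 1.4 kcal/mol, is what to expect at B3LYP-D3(BJ)/def2-SVP: it held in eight of ten or more of these steps. For this step the sum is 5.7 kcal/mol and the barrier at B3LYP-D3(BJ)/def2-SVP 7.8 kcal/mol: 2.1 kcal/mol apart, outside the allowance; taken as it is, the barrier at B3LYP/def2-SVP misses that at B3LYP-D3(BJ)/def2-SVP by 6.7 kcal/mol; this step is one of the 279 steps counted.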